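`CO/[CH:3]=[CH:5]/[CH:8]=[CH2:7].O=C/[CH:2]=[CH:1]/Cl`

The bonds that change lie in a ring of six reacting atoms: C1, C2, C7, C8, C5 and C3. The diene `[CH2:7]=[CH:8]/[CH:5]=[CH:3]/OC`, in its s-cis form, carries a methoxy group on C3 and ends in the methylene carbon C7. Its partner `O=C/[CH:2]=[CH:1]/Cl` carries chlorine on C1 and the aldehyde group on C2. Two bonds form, C7-C2 and C3-C1, and the product `CO[C@@H:3]1[CH:5]=[CH:8][CH2:7][C@H:2](C=O)[C@H:1]1Cl` is a cyclohexene. C8-C5 rises to a double bond, while each of C7-C8, C5-C3 and C2-C1 drops to a single bond. The saddle point considered is the endo one.

How high is the barrier of this step, and how does the answer depend on the kind of energy, the level of theory and the medium in which it is quoted? A convention is needed at the outset: energies are given in electronic energy at ωB97M-V/def2-TZVP//B3LYP-D3(BJ)/def2-SVP in the gas phase, unless something else is named, and a barrier is counted from the separated molecules. On these terms the calculation gives a barrier in electronic energy above the separated molecules at ωB97M-V/def2-TZVP//B3LYP-D3(BJ)/def2-SVP in the gas phase that comes to 18.8 kcal/mol.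

The kind of energy is varied next. Zero-point energy is the vibrational energy that a molecule keeps even in its ground vibrational state. With it included, the same saddle point shows a barrier in electronic energy with zero-point energy above the separated molecules at ωB97M-V/def2-TZVP//B3LYP-D3(BJ)/def2-SVP in the gas phase that comes to 20.7 kcal/mol. The thermal terms then lead to a barrier in enthalpy above the separated molecules at ωB97M-V/def2-TZVP//B3LYP-D3(BJ)/def2-SVP in the gas phase that comes to 19.7 kcal/mol. What does the step to free energy do? Here going from electronic energy to free energy (harmonic, 1 atm) at B3LYP-D3(BJ)/def2-SVP in the gas phase raises the barrier, counted from the separated molecules, by 15.4 kcal/mol, and the computed value is a barrier in free energy (harmonic, 1 atm) above the separated molecules at ωB97M-V/def2-TZVP//B3LYP-D3(BJ)/def2-SVP in the gas phase that comes to 34.2 kcal/mol. Treating the low modes differently yields a barrier in free energy (low modes after Grimme, 1 atm) above the separated molecules at ωB97M-V/def2-TZVP//B3LYP-D3(BJ)/def2-SVP in the gas phase that comes to 34.8 kcal/mol.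

The level of theory is the second variable, with the geometries left untouched. Side by side, the barrier in electronic energy above the separated molecules in the gas phase, always with the saddle point and the minima on both sides as optimised at B3LYP-D3(BJ)/def2-SVP, comes to 12.4 kcal/mol at B3LYP-D3(BJ)/def2-SVP, 23.9 kcal/mol at B3LYP/6-31G(d), 16.5 kcal/mol at ωB97X-D/def2-SVP, 21.4 kcal/mol at ωB97X-D/def2-TZVP and 18.8 kcal/mol at ωB97M-V/def2-TZVP. Expressed as differences, set against B3LYP-D3(BJ)/def2-SVP, B3LYP/6-31G(d)//B3LYP-D3(BJ)/def2-SVP raises the barrier, counted from the separated molecules, by 11.5 kcal/mol, both in electronic energy in the gas phase. Likewise, set against B3LYP-D3(BJ)/def2-SVP, ωB97X-D/def2-SVP//B3LYP-D3(BJ)/def2-SVP raises the barrier, counted from the separated molecules, by 4.2 kcal/mol, both in electronic energy in the gas phase. With the triple-zeta basis, set against B3LYP-D3(BJ)/def2-SVP, ωB97X-D/def2-TZVP//B3LYP-D3(BJ)/def2-SVP raises the barrier, counted from the separated molecules, by 9.1 kcal/mol, both in electronic energy in the gas phase.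

The medium comes third. For acetonitrile, going from the gas phase to a conductor-like polarizable continuum model of acetonitrile at B3LYP-D3(BJ)/def2-SVP, in electronic energy, raises the barrier, counted from the separated molecules, by 1.5 kcal/mol, and going from the gas phase to the SMD (solvation model based on density) continuum model of acetonitrile at B3LYP-D3(BJ)/def2-SVP, in electronic energy, raises the barrier, counted from the separated molecules, by 1.3 kcal/mol. For toluene, going from the gas phase to a conductor-like polarizable continuum model of toluene at B3LYP-D3(BJ)/def2-SVP, in electronic energy, moves the barrier, counted from the separated molecules, by 0.8 kcal/mol, which counts as about the same, and going from the gas phase to the SMD (solvation model based on density) continuum model of toluene at B3LYP-D3(BJ)/def2-SVP, in electronic energy, moves the barrier, counted from the separated molecules, by 0.9 kcal/mol, which counts as about the same.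

There remains the standard state, and with it the calculation arrives at a barrier in free energy (low modes after Grimme, 1 M) above the separated molecules at ωB97M-V/def2-TZVP//B3LYP-D3(BJ)/def2-SVP in the gas phase that comes to 32.9 kcal/mol.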